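`C[C@:9]1(C2CCC2)[CH2:3][C:2](=O)[O:8]1`

The bonds that have to break are C3-C9 and O8-C2 in `C[C@:9]1(C2CCC2)[CH2:3][C:2](=O)[O:8]1>>C[C:9](C1CCC1)=[O:8].O=[C:2]=[CH2:3]`. The step drawn here, read from left to right, is a [2+2] cycloreversion of a beta-lactone to a ketene and a carbonyl compound. The starting material is one molecule, a beta-lactone, whose four-membered ring holds three carbons and one oxygen. In that ring, C9 is joined to C3, C3 to C2, C2 to O8 and O8 back to C9. C2 is the carbonyl carbon of the lactone, and its carbonyl oxygen stands outside the ring. C3 is a methylene carbon. C9 carries a methyl group and a cyclobutyl group, and with O8 and C3 that makes four different substituents, so C9 is a stereocentre as drawn. The product side has two separate molecules. One is methyl cyclobutyl ketone, `C[C:9](=[O:8])C1CCC1`, which holds C9 and O8; C9 has three neighbours there and is no stereocentre. The other is ketene, `[CH2:3]=[C:2]=O`, which holds C3, C2 and the carbonyl oxygen of C2. The drawing joins no new pair of atoms on the product side. The pairs that stay joined change their bonds instead. C3-C2 rises to a double bond. C9-O8 rises to a double bond. Reaction energies are differences between the separate, relaxed molecules of the two sides; one set of geometries, optimised at B3LYP-D3(BJ)/def2-SVP, serves both levels; all energies are electronic energies in the gas phase. At B3LYP-D3(BJ)/def2-SVP this step's reaction energy is 29.6 kcal/mol; at B3LYP-D3(BJ)/def2-TZVP it is 23.2 kcal/mol; that is a shift of -6.4 kcal/mol. Within the class, over 167 counted steps, the shift has a median of -5.9 kcal/mol, eight of ten from -7.3 kcal/mol to -5.4 kcal/mol; this step is among those counted and lies inside that span. On a further step of the class, the estimate of the reaction energy at B3LYP-D3(BJ)/def2-TZVP is the value at B3LYP-D3(BJ)/def2-SVP less 5.9 kcal/mol; the margin is 1.4 kcal/mol (how far the span above reaches from its median); such a margin covers the move from one level to the other and says nothing of the error left at the second. This step by the rule: 29.6 kcal/mol less 5.9 kcal/mol comes to 23.7 kcal/mol; the value computed at B3LYP-D3(BJ)/def2-TZVP is 23.2 kcal/mol; 0.5 kcal/mol apart, inside the margin. This step's reaction energy is better taken from ωB97M-V/def2-TZVP, which on the same geometries gives +30.2 kcal/mol.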